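`C[N+:3](C)(C)[N-:5][C:9](=[O:1])[c:2]1cccc(C#N)c1`

The question asks which bonds change when this aminimide rearranges and how its barrier is stated. Three methyl groups sit on N3, which carries the formal positive charge, and N5, bonded to N3, carries the formal negative charge, as drawn in `C[N+:3](C)(C)[N-:5][C:9](=[O:1])[c:2]1cccc(C#N)c1>>C[N:3](C)C.N#Cc1ccc[c:2]([N:5]=[C:9]=[O:1])c1`. The step drawn here, read from left to right, is a Curtius-type rearrangement of an N-acyl aminimide, the carbon group passing from the acyl carbon to nitrogen as the tertiary amine leaves.

The reactant `C[N+:3](C)(C)[N-:5][C:9](=[O:1])[c:2]1cccc(C#N)c1` is one molecule, neutral overall, with its two opposite formal charges on neighbouring nitrogens. N3 has four bonds, three to methyl carbons and one to N5. N5 bears no hydrogen; its other bond runs to the acyl carbon C9. C9 has three neighbours: N5, O1 through a double bond, and C2 through a single bond. C2 is a carbon of a benzene ring, and the same ring holds a cyano group meta to C2. The carbon group named in the class statement is here this cyanophenyl ring, attached through C2.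

Two bonds break, N5-N3 and C2-C9, and one new single bond forms, C2-N5. C9-N5 rises to a double bond. One molecule on the left gives two on the right. N3 ends up in the neutral tertiary amine `CN(C)C`, trimethylamine. The other product, `N#Cc1ccc[c:2]([N:5]=[C:9]=[O:1])c1`, is an aryl isocyanate: what is new in it is the isocyanate group on the ring at C2, where N5 now bears the ring carbon and C9 has two neighbours. Both formal charges of the reactant are gone.

In the steps of this class one molecule passes through the saddle point; either barrier is a height above the reactant at its lowest located minimum; energies, harmonic frequencies and geometries are from B3LYP-D3(BJ)/def2-SVP, the gas ideal, 1 atm, 298.15 K. To reach a free energy of activation the electronic barrier is corrected for zero-point energy, for thermal enthalpy and, through minus the temperature times its change, for entropy. This step's barrier is 37.7 kcal/mol in electronic energy and 31.7 kcal/mol in free energy: a correction of -6.0 kcal/mol. With 33 of the class's steps counted the median correction is -5.8 kcal/mol; four in five range from -6.1 kcal/mol to -5.3 kcal/mol; the step told here lies inside that range. Take 5.8 kcal/mol off a further step's electronic barrier to estimate its barrier in free energy; of the class's counted steps at least four in five lay within the margin, 0.5 kcal/mol. Here: 37.7 kcal/mol less 5.8 kcal/mol leaves 31.9 kcal/mol, against 31.7 kcal/mol computed: 0.2 kcal/mol apart, inside the margin.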